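The forecaster saw the drawn structures and the list of bonds that change. It saw no number from the calculation. I start where it started, with the reaction as drawn: `C[C@H:5]([CH:9]=O)[C@@H:4](N)[CH:7]=O>>C[C@@H:5]([CH:7]=O)[C@H:4](N)[CH:9]=O`.

I read the reactant first. C4 and C5 are bonded to each other. C4 carries the amino group and the formyl carbon C7. C5 carries the methyl group and the formyl carbon C9. In the product, C7 sits on C5 and C9 sits on C4. So two bonds break, C4-C7 and C5-C9. Two bonds form, C4-C9 and C5-C7. The reacting atoms are C4, C5, C7 and C9, and they form a ring of four atoms at the transition state.

Now the forecaster's reasoning, step by step. The forecaster reasoned that the two formyl groups would exchange places in one motion. It reasoned that the two ends should lie close in energy because both migrating groups are formyl groups. The forecaster concluded that the transition state should be symmetric and central, midway along the path.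

Next came the geometry. The forecaster pictured both formyl carbons bridging C4 and C5. Each formyl carbon was expected to sit equally far from the two skeletal carbons. The forecaster assumed that such partial bonds would be stretched beyond a normal single bond. It expected C4-C7 and C5-C7 to share one length.

Then came the energy. The forecaster reasoned that two strong bonds would be largely broken while the new ones would be only partly made. It expected the bridging geometry to add to the cost. It thought the carbonyl groups could take up some electron density. It thought the amino group on C4 could donate density into the skeleton. The methyl group on C5 was expected to help mildly.

That is everything the drawings offered. I turn to the calculation now, and I take the energy first. What follows is electronic energy at M06-2X/def2-TZVP on geometries from B3LYP-D3(BJ)/def2-SVP in the gas phase wherever nothing else is named, with each barrier counted from the minimum at the reactant end of the path.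

How do the two ends of the path compare? Between them the calculation places a reaction energy in electronic energy between the minima at the two ends of the path at M06-2X/def2-TZVP//B3LYP-D3(BJ)/def2-SVP in the gas phase that comes to -0.5 kcal/mol. A saddle point connects them, with a single imaginary frequency of 873i cm-1. How high is it? Keeping the structures of the saddle point and of the minima on both sides as B3LYP-D3(BJ)/def2-SVP gave them, the barrier in electronic energy above the minimum at the reactant end of the path in the gas phase is 78.9 kcal/mol at B3LYP-D3(BJ)/def2-SVP, 82.9 kcal/mol at ωB97M-V/def2-TZVP and 80.0 kcal/mol at M06-2X/def2-TZVP. The blind forecast of 52.0 kcal/mol for the barrier in electronic energy above the minimum at the reactant end of the path at M06-2X/def2-TZVP//B3LYP-D3(BJ)/def2-SVP in the gas phase came out 28.0 kcal/mol too low.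

I go to the geometry of the saddle point, one bond at a time. I start with the new bond on C5. The optimised structure has a C5-C7 distance of 1.62 Å at the transition state. The forecast of 2.05 Å for C5-C7 came out 0.43 Å too long.

The bond that breaks at C4 is my next stop. The path starts with a C4-C7 distance of 1.52 Å at the reactant end of the path and reaches a C4-C7 distance of 1.69 Å at the transition state. The forecast of 2.05 Å for C4-C7 came out 0.36 Å too long.

Two bonds of the ring remain. The same structure has a C4-C9 distance of 1.76 Å and a C5-C9 distance of 1.72 Å.

Distances alone leave me short of the electronic picture, so I need one more measure. For what comes next, the charges are IAO charges and the bond orders are of Wiberg's kind, in the IAO basis, at B3LYP-D3(BJ)/def2-SVP.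

I compare the two new bonds. The bond order of C4-C9 at the transition state, 0.53, is smaller than that of C5-C7, 0.73. In these two bonds the transition state is less symmetric than the forecaster expected. I compare the two old bonds. The bond order of C4-C7 at the transition state, 0.62, and that of C5-C9, 0.61, are about the same.

Now I set each bond against its whole change. C5-C7 stands at 74% of its change in bond order at the transition state, and C4-C9 stands at 55% of its change in bond order. On the breaking side, C4-C7 stands at 36% of its change in bond order, and C5-C9 stands at 39% of its change in bond order. So the old bonds are less broken than the forecaster expected, with forming ahead of breaking. Along the path C4-C9 lags behind C5-C7. Along the path C5-C9 and C4-C7 change together. Along the path the bonds change in one stage. The saddle point also has a synchronicity of 0.82 at the transition state.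

One question remains, and that is the position of the saddle point on the path. The four forming and breaking bonds have made 51% of their change in bond order on average at the transition state. The blind forecast that the transition state would be central holds: this is a central transition state.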